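How far apart do the two calculated barriers of this step between formaldehyde and an amino alcohol lie, and what do I allow for on a next step of its kind?

Read the groups off the drawing `[O:3]=[CH2:1].C[CH:8]([OH:4])[CH2:7]N>>C[CH:8]=[O:4].N[CH2:7][CH2:1][OH:3]`, where C8 carries a methyl group, a hydrogen and the hydroxyl group O4-H4, its neighbour C7 carries an amino group, and C1 carries two hydrogens beside its double bond to O3. Sorted by what happens to the bonds, this step stands with steps that start from two molecules, from a public data set, recomputed alike, in which likewise a carbon-carbon bond forms, a hydrogen-oxygen bond forms, a carbon-carbon bond breaks, a hydrogen-oxygen bond breaks, a carbon-oxygen single bond becomes a double bond and a carbon-oxygen double bond becomes a single bond. For the class it counts which bonds change and which of them share an atom, nothing else in the molecules; no member has more than 10 non-hydrogen atoms.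

The reactants are formaldehyde, `[CH2:1]=[O:3]`, and an amino alcohol, `C[CH:8]([OH:4])[CH2:7]N`, whose C8 is a secondary alcohol carbon. Between them, C7-C8 breaks and C1-C7 forms, so the methylene carbon C7 with its amino group passes from C8 to C1. H4 changes oxygen in the same step: H4-O4 breaks and O3-H4 forms. C8-O4 rises to a double bond, and C1-O3 drops to a single bond. At the saddle point the reacting atoms form a ring of six atoms, C1, O3, H4, O4, C8 and C7. The products carry what is new: acetaldehyde, `C[CH:8]=[O:4]`, has its carbonyl at C8, and a new amino alcohol, `N[CH2:7][CH2:1][OH:3]`, has C1 bonded to C7 and a hydroxyl group at O3.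

Gas phase, electronic energies, barriers from the separated molecules; the geometries come from B3LYP-D3(BJ)/def2-SVP. This step's barrier reads 58.7 kcal/mol at B3LYP/def2-SVP and 52.9 kcal/mol at B3LYP-D3(BJ)/def2-SVP, a move by -5.8 kcal/mol. The 119 steps of its class computed alike show -6.4 kcal/mol in the median for that change, eight of ten between -8.1 kcal/mol and -5.0 kcal/mol: this step lies inside that span. Add the class's median to a barrier at B3LYP/def2-SVP: in eight of ten or more of these steps the sum lay within 1.7 kcal/mol of the barrier at B3LYP-D3(BJ)/def2-SVP; on a next step of the class allow for as much. This step's own barriers, 58.7 kcal/mol at B3LYP/def2-SVP and 52.9 kcal/mol at B3LYP-D3(BJ)/def2-SVP, differ by 5.8 kcal/mol; adding the median gives 52.3 kcal/mol and leaves 0.6 kcal/mol: within the allowance. This step is one of the 119 steps counted.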